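The forecaster thought first of a cycloaddition in which the furan ring would serve as the four-carbon part and the nitroso group as the two-atom part. What can be read off the drawings comes before any opinion. The reaction is `CC(=O)N[c:5]1o[cH:4][cH:1][cH:2]1.C[N:9]=[O:6]>>CC(=O)N[C@:5]12O[C@H:4]([CH:1]=[CH:2]1)[N:9](C)[O:6]2`. The furan is a ring of five atoms, C5 carries the acetamido group, and C4 is the ring carbon on the other side of the ring oxygen. The new bonds are C4-N9 and C5-O6, and in the product the ring oxygen bridges C4 and C5.

How did the reasoning go on from there? The forecaster reasoned that the lone pair of the amide nitrogen pushes electron density round the ring and makes C4 the most nucleophilic carbon. It thought the nitrogen to be the electrophilic end of the nitroso group, so the bond from C4 to nitrogen should be the shorter of the two contacts at the saddle point. The contact from C5 to oxygen was expected to be noticeably longer, since the forecaster judged C5 to be the poorer nucleophile and oxygen the poorer electrophile. On the barrier, the forecaster argued that a nitroso group reacts readily with an electron-rich diene. Against that it expected a price for giving up the cyclic conjugation of the furan and for bringing two molecules together, and an alkyl nitroso compound should be less reactive than an acyl one. The forecaster assumed well-matched partners and a strong gain from bond formation, so the transition state should come early, and both new bonds should still be long there.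

What has to be known to test any of this? To begin with, the names: partner A is `CC(=O)N[c:5]1[cH:2][cH:1][cH:4]o1`, which bears C1, C2, C4 and C5, and partner B is `C[N:9]=[O:6]`, which bears O6 and N9. Then the geometry of the saddle point, where the reacting atoms form a ring of six atoms in the endo arrangement. How close has nitrogen come to C4? The optimised structure has a C4-N9 distance of 1.64 Å at the transition state, against a C4-N9 distance of 1.51 Å at the product end of the path. The blind forecast of 2.05 Å for C4-N9 at the transition state is 0.41 Å longer than the calculated value. And the oxygen end? There the structure shows a C5-O6 distance of 2.13 Å, and the same bond ends with a C5-O6 distance of 1.47 Å at the product end of the path. For this contact, the blind forecast of 2.40 Å for C5-O6 at the transition state is 0.27 Å longer than the calculated value.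

Distances alone do not say how much bonding there is, and a second measure is needed. One convention applies: by bond order is meant the Wiberg bond order in the IAO basis, by charge the IAO charge, at B3LYP-D3(BJ)/def2-SVP. By that measure C4-N9 has made 78% of its change in bond order at the transition state, while C5-O6 has made 31% of its change in bond order. What of the pair as a whole? In the calculation, the two forming bonds have made 54% of their change in bond order on average. As to where on the path the saddle point lies, the blind forecast that the transition state would be early does not hold: the transition state is central.

Does charge move between the molecules? At this point partner A has given up 0.34 e of charge at the transition state.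

The remaining question is how high the saddle point stands. For the energies, the level is B3LYP-D3(BJ)/def2-TZVP//B3LYP-D3(BJ)/def2-SVP in the gas phase and the energies are given in free energy (harmonic, 1 M), unless something else is named; a barrier is counted from the separated molecules. What does it cost to bend each molecule into shape? Here the electronic distortion energy of partner A at B3LYP-D3(BJ)/def2-SVP in the gas phase, 27.8 kcal/mol, is larger than that of partner B, 8.7 kcal/mol. Set against these costs is an electronic interaction energy of -29.1 kcal/mol between the two distorted partners at the transition state at B3LYP-D3(BJ)/def2-SVP in the gas phase. The climb itself comes out as a barrier in free energy (harmonic, 1 M) above the separated molecules at B3LYP-D3(BJ)/def2-TZVP//B3LYP-D3(BJ)/def2-SVP in the gas phase that comes to 25.5 kcal/mol. The blind forecast of 22.0 kcal/mol for the barrier in free energy (harmonic, 1 M) above the separated molecules at B3LYP-D3(BJ)/def2-TZVP//B3LYP-D3(BJ)/def2-SVP in the gas phase lies 3.5 kcal/mol under the calculated value.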